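`FC(F)(F)[C:1]([CH:6]=[C:9]=[O:10])=[O:7].C[C:8](c1cccc(Cl)c1)=[O:2]>>C[C@@:8]1(c2cccc(Cl)c2)[O:7][C:1](C(F)(F)F)=[CH:6][C:9](=[O:10])[O:2]1`

`FC(F)(F)[C:1]([CH:6]=[C:9]=[O:10])=[O:7].C[C:8](c1cccc(C(F)(F)F)c1)=[O:2]>>C[C@@:8]1(c2cccc(C(F)(F)F)c2)[O:7][C:1](C(F)(F)F)=[CH:6][C:9](=[O:10])[O:2]1`

Taken from left to right as drawn, the one reaction is a [4+2] cycloaddition of an alpha-oxoketene with a carbonyl compound to a 1,3-dioxin-4-one and so is the other.

One change separates the two drawings: the ring on C8 carries a chlorine in the 3-chlorophenyl member and a trifluoromethyl group at that same ring position in the 3-(trifluoromethyl)phenyl member. Left-hand side of each reaction: two separate molecules. One is the oxoketene, the same in both members, with its trifluoromethyl-bearing carbonyl carbon C1 joined to C6, and C6 doubly bonded to C9 of the ketene unit. The other is the aryl methyl ketone, with C8 doubly bonded to O2. Right-hand side of each: one molecule, a six-membered ring running O2, C8, O7, C1, C6, C9.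

Two new bonds appear in both members: O7-C8 forms and C9-O2 forms. No bond is gone outright. O7-C1 drops to a single bond, C8-O2 drops to a single bond, C6-C9 drops to a single bond, and C1-C6 rises to a double bond.

Now the position of the change. The aryl group stands directly on C8, an atom whose bonds change, on both sides of each reaction. The chlorine or trifluoromethyl substituent itself stands further off, on a ring carbon two ring bonds from the ring carbon attached there.

Only the level changes; the reaction energies stay electronic and in the gas phase; one definition serves both members: right-hand side less left-hand side, taken between the separate, relaxed molecules of the two sides; the four numbers rest on the structures optimised at B3LYP-D3(BJ)/def2-SVP; which member has the lower, that is the more negative, reaction energy is said only for differences above 1.0 kcal/mol.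

At B3LYP-D3(BJ)/def2-SVP the reaction energy of the 3-chlorophenyl member is -28.9 kcal/mol and that of the 3-(trifluoromethyl)phenyl member -25.5 kcal/mol; the two differ by 3.4 kcal/mol, with the 3-chlorophenyl member the lower.

At ωB97M-V/def2-TZVP the 3-chlorophenyl member shows a reaction energy of -28.2 kcal/mol, the 3-(trifluoromethyl)phenyl member one of -25.1 kcal/mol; the two differ by 3.1 kcal/mol, with the 3-chlorophenyl member the lower.

The difference, the 3-(trifluoromethyl)phenyl member's reaction energy less the 3-chlorophenyl member's, is what a formal exchange would cost or give: the 3-(trifluoromethyl)phenyl member's reaction forwards together with the 3-chlorophenyl member's backwards.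

The shifts from B3LYP-D3(BJ)/def2-SVP to ωB97M-V/def2-TZVP are +0.7 kcal/mol (the 3-chlorophenyl member) and +0.4 kcal/mol (the 3-(trifluoromethyl)phenyl member); the difference between the two changes by 0.3 kcal/mol, from +3.4 kcal/mol to +3.1 kcal/mol.

For 824 pairs from 468 reactions of the class, the median shift of a reaction energy is 1.3 kcal/mol in size, the median change of a difference 0.6 kcal/mol; eight in ten differences change by 1.4 kcal/mol or less; a lower member is named at B3LYP-D3(BJ)/def2-SVP in 551 pairs; at ωB97M-V/def2-TZVP that member stays lower in 472, gives way in 1, and the call is too close in 78; this pair is part of that count.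

In the case of one more pair from this class, estimate the difference at ωB97M-V/def2-TZVP by the one at B3LYP-D3(BJ)/def2-SVP; eight times out of ten the two lie within 1.4 kcal/mol; the ranking is kept in 472 of 551 ranked pairs; one reaction energy alone shifts by 1.3 kcal/mol in the median, at least double the 0.6 kcal/mol of a difference; the accuracy of either level is not what these counts test.

This pair's own difference changes by 0.3 kcal/mol between the two settings, within the rule's 1.4 kcal/mol; and the 3-chlorophenyl member keeps the lower reaction energy from B3LYP-D3(BJ)/def2-SVP to ωB97M-V/def2-TZVP.

How often such an estimate holds was counted on some computed cases of the class; for further cases it may hold less often.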